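Start with what the drawing shows: `CC(=O)/[CH:2]=[CH:8]/[CH:1]=[CH2:3].CC(=O)OC[CH:6]=[O:9]>>CC(=O)OC[C@@H:6]1[C@@H:2](C(C)=O)[CH:8]=[CH:1][CH2:3][O:9]1`. C2, one end of the chain of four carbons, carries a carbonyl group; C3, the other end, is a bare methylene end. C6 carries the acetoxymethyl group and a double bond to O9. Two bonds must form, C2-C6 and C3-O9, and a ring of six atoms closes. C8-C1 rises to a double bond, while C2-C8, C1-C3 and C6-O9 each drop to a single bond. The step drawn here, read from left to right, is a hetero-Diels-Alder reaction of a diene with a heterodienophile.

What has to be known next? How high is the saddle point, in which kind of energy, and counted from where? Here the level is ωB97M-V/def2-TZVP//B3LYP-D3(BJ)/def2-SVP in the gas phase, energies are told in electronic energy and a barrier is measured from the separated molecules, save where something else is named. The path computed for this step runs through the exo saddle point. The calculation finds a barrier that comes to 23.5 kcal/mol in electronic energy above the separated molecules at ωB97M-V/def2-TZVP//B3LYP-D3(BJ)/def2-SVP in the gas phase.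

Is that bare figure enough? Adding the zero-point energy brings a barrier that comes to 26.1 kcal/mol in electronic energy with zero-point energy above the separated molecules at ωB97M-V/def2-TZVP//B3LYP-D3(BJ)/def2-SVP in the gas phase. The enthalpy of activation is the difference in enthalpy between the saddle point and the starting molecules, with zero-point and thermal terms included. For this step the enthalpy comes out as a barrier that comes to 24.9 kcal/mol in enthalpy above the separated molecules at ωB97M-V/def2-TZVP//B3LYP-D3(BJ)/def2-SVP in the gas phase.

What of free energy? The harmonic treatment brings a barrier that comes to 40.6 kcal/mol in free energy (harmonic, 1 atm) above the separated molecules at ωB97M-V/def2-TZVP//B3LYP-D3(BJ)/def2-SVP in the gas phase. Does the handling of the low modes matter? Grimme's treatment gives a barrier that comes to 41.0 kcal/mol in free energy (low modes after Grimme, 1 atm) above the separated molecules at ωB97M-V/def2-TZVP//B3LYP-D3(BJ)/def2-SVP in the gas phase. And the standard state? A change of standard state brings a barrier that comes to 38.7 kcal/mol in free energy (harmonic, 1 M) above the separated molecules at ωB97M-V/def2-TZVP//B3LYP-D3(BJ)/def2-SVP in the gas phase for the harmonic treatment. For Grimme's treatment the same change brings a barrier that comes to 39.1 kcal/mol in free energy (low modes after Grimme, 1 M) above the separated molecules at ωB97M-V/def2-TZVP//B3LYP-D3(BJ)/def2-SVP in the gas phase.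

Must the count start at the separated molecules? The two partners also form a complex, and from that minimum the calculation has a barrier that comes to 26.8 kcal/mol in electronic energy above the complex of the two partners at ωB97M-V/def2-TZVP//B3LYP-D3(BJ)/def2-SVP in the gas phase. The same zero in free energy gives a barrier that comes to 30.8 kcal/mol in free energy (low modes after Grimme, 1 M) above the complex of the two partners at ωB97M-V/def2-TZVP//B3LYP-D3(BJ)/def2-SVP in the gas phase. How far apart do the two zeros lie? Counted from the complex of the two partners the barrier in electronic energy at B3LYP-D3(BJ)/def2-SVP in the gas phase is 6.4 kcal/mol higher than counted from the separated molecules. The depth of the complex is no sharp number here: in a double-zeta basis close partners borrow each other's basis functions, and that lowers both the complex and the transition state by a few kcal/mol against the separated molecules.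

Where does the step lead? It ends with a -23.3 kcal/mol reaction energy in electronic energy between the minima at the two ends of the path at ωB97M-V/def2-TZVP//B3LYP-D3(BJ)/def2-SVP in the gas phase. It also carries a -19.2 kcal/mol reaction energy in electronic energy between the minima at the two ends of the path at B3LYP-D3(BJ)/def2-SVP in the gas phase.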